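Named by their atom labels, the bonds to be made and broken are those of this reaction: `[BH3-:2][NH3+:1].COC(OC)[C:9](C)=[O:8]>>[BH2:2][NH2:1].COC(OC)[C@H:9](C)[OH:8]`. H1-O8 and H2-C9 form; H1-N1 and B2-H2 break. The molecule on the far left is ammonia borane, with N1 bonded to B2, a formal positive charge on N1 and a formal negative charge on B2. H1 is one of the three hydrogens on N1, and H2 is one of the three on B2. The other reactant is a ketone: C9 carries a double bond to O8, a methyl group and a carbon bearing two methoxy groups. Reading across the arrow, H1 leaves nitrogen and ends on oxygen, while H2 leaves boron and ends on carbon. C9-O8 drops to a single bond, so O8 becomes the oxygen of a hydroxyl group, and C9 becomes a stereocentre with four different substituents, drawn as one configuration. On the product side, B2 and N1 each hold two hydrogens and the formal charges are gone; B2-N1 is drawn as a single bond on both sides of the arrow. The methyl group, the two methoxy groups and the carbon that bears them carry no labels and keep all their bonds as drawn. All of this belongs to one step, with one saddle point between the complex of the two reactants and the two products.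

No structure was relaxed in a solvent: each number there rests on single points at the gas-phase geometries and is set against the gas phase; energies are electronic, at B3LYP-D3(BJ)/def2-SVP, the barrier counted from the complex of the two partners; 0.5 kcal/mol or less counts as about the same. For H1 and H2 crossing to O8 and C9, the calculation finds a barrier of 12.1 kcal/mol in the gas phase. The two hydrogens that cross start on bonded atoms, N1 and B2. With the conductor-like model, acetonitrile raises the barrier by 3.3 kcal/mol; toluene raises it by 1.8 kcal/mol. Their destinations, O8 and C9, are bonded atoms as well, joined by the carbonyl double bond. With SMD, acetonitrile raises the barrier by 5.1 kcal/mol; toluene raises it by 2.6 kcal/mol. Between the conductor-like model and SMD the barrier differs most for acetonitrile: by 1.8 kcal/mol, SMD's being the higher. By charge is meant the IAO charge. The named atoms as drawn are the nitrogen N1 and the boron B2 of ammonia borane, the hydrogens H1 and H2 on them, and the carbonyl oxygen O8 and carbonyl carbon C9 of the ketone, where H1-O8 and H2-C9 form, H1-N1 and B2-H2 break, and C9-O8 drops to a single bond. At the transition state the named atoms bear about as much charge, signs aside, as at the reactant end of the path. Take 100 steps computed alike whose named atoms bear about as much charge, signs aside, at the transition state: acetonitrile in the conductor-like model lowers the barrier in 51 of them, leaves it about the same in 33 and raises it in 16; this step is among the 16 with the higher barrier; in SMD acetonitrile raises this step's barrier.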